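To the forecaster, the first question on seeing the structures was which atom travels, and from where. The step is drawn as `C[C:7](=[O:6])/[CH:5]=[C:8](/c1ccc(C#N)cc1)[CH3:3]>>C/[C:7]([OH:6])=[CH:5]/[C:8](c1ccc(C#N)cc1)=[CH2:3]`. As drawn, from left to right, this step is a [1,5] sigmatropic shift of hydrogen from a methyl group, cis to the carbonyl group, to the oxygen of an enone or enal, giving a dienol.

Read from the drawing, H3 moves from C3, the methyl carbon on C8, to O6, the carbonyl oxygen on C7. C8 also bears the aryl ring with its para cyano group, and C7 bears a further methyl group. The bond H3-C3 breaks and H3-O6 forms. C3-C8 and C5-C7 gain double-bond character, while C8-C5 and C7-O6 drop to a single bond.

The forecaster reasoned that the carbon-hydrogen bond was strong and unpolarized, and that no base or acid was present to assist. It judged that the aryl group on C8 could help the transition state a little but would not lower the barrier dramatically. The forecaster inferred a figure for the barrier from these points. It argued that trading the carbonyl group for an enol would be uphill, and that the product would lie well above the reactant. The forecaster concluded that the transition state would be late and would resemble the product. The forecaster pictured the breaking H3-C3 bond as clearly stretched, and it pictured the forming H3-O6 bond as still elongated. The moving hydrogen was expected to stand somewhat closer to oxygen than to carbon.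

The calculation can now be set beside this, one item at a time, with the energy of the step as the opening item. Unless something else is named, barriers are counted from the minimum at the reactant end of the path and given in enthalpy, in the gas phase, at PBE0-D3(BJ)/def2-TZVP//B3LYP-D3(BJ)/def2-SVP. For this hydrogen shift the calculation gives a barrier that comes to 23.2 kcal/mol in enthalpy above the minimum at the reactant end of the path at PBE0-D3(BJ)/def2-TZVP//B3LYP-D3(BJ)/def2-SVP in the gas phase. The blind forecast of 37.0 kcal/mol for the barrier in enthalpy above the minimum at the reactant end of the path at PBE0-D3(BJ)/def2-TZVP//B3LYP-D3(BJ)/def2-SVP in the gas phase came out 13.8 kcal/mol too high. The balance between the two ends of the step is a reaction energy of 10.5 kcal/mol in enthalpy between the minima at the two ends of the path at PBE0-D3(BJ)/def2-TZVP//B3LYP-D3(BJ)/def2-SVP in the gas phase.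

The geometry comes next, beginning at the carbon that gives up the hydrogen. On this side the path runs from an H3-C3 distance of 1.10 Å at the reactant end of the path to an H3-C3 distance of 1.40 Å at the transition state. The forecast of 1.40 Å for H3-C3 came out exactly right, which counts as a hit. On the oxygen side, the relevant distances are an H3-O6 distance of 0.97 Å at the product end of the path and an H3-O6 distance of 1.24 Å at the transition state. The forecast of 1.27 Å for H3-O6 came out 0.03 Å too long, which counts as a hit.

Distances describe only part of the saddle point, and the electronic description adds to them. The bond orders are of Wiberg's kind, in the IAO basis and the charges are IAO charges, at B3LYP-D3(BJ)/def2-SVP. The two bonds that carry the transfer show a bond order of 0.43 for H3-C3 at the transition state and a bond order of 0.42 for H3-O6. The carbon chain between the two ends shows a bond order of 1.34 for C3-C8, a bond order of 1.37 for C8-C5 and a bond order of 1.36 for C5-C7. The link from the chain to the oxygen stands at a bond order of 1.41 for C7-O6.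

The charges can be read atom by atom, each beside its value in the reactant. The moving atom carries a charge of 0.14 e on H3 at the reactant end of the path and a charge of 0.27 e on H3 at the transition state. The methyl carbon it leaves carries a charge of -0.41 e on C3 at the reactant end of the path and a charge of -0.46 e on C3 at the transition state. The receiving oxygen carries a charge of -0.41 e on O6 at the reactant end of the path and a charge of -0.43 e on O6 at the transition state.

How far has the step come at its saddle point? H3-C3 has covered 56% of the way to its product bond order, and H3-O6 has covered 52% of the way to its product bond order. H3-C3 and H3-O6 are about equally far along at the transition state. On average the two forming and breaking bonds stand at 54% of their change in bond order at the transition state, with a synchronicity of 0.96 at the transition state. The path runs in one stage. The blind forecast that the transition state would be late does not hold: the saddle point is central.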